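`[H]/N=C(/N)[CH2:2][C:6]([OH:7])=[CH2:9]`

Making C2-C9 and breaking C2-C6 is what the step `[H]/N=C(/N)[CH2:2][C:6]([OH:7])=[CH2:9]>>[H]/N=C(/N)[CH2:2][CH2:9]/[C-:6]=[O+:7]/[H]` asks for: what happens at its labelled atoms, and what barrier does the calculation give it? In this step a carbon-carbon bond forms, a carbon-carbon bond breaks, a carbon-oxygen single bond becomes a double bond and a carbon-carbon double bond becomes a single bond; the steps of its class, steps that start from one molecule, taken from a public data set and computed anew, all share this pattern of bonds between the same elements. In the steps of one class the same bonds change and the same ones share an atom; the members have at most 10 non-hydrogen atoms. The reactant is an enol. C6 bears the hydroxyl oxygen O7, holds a double bond to the terminal methylene carbon C9, and is joined by a single bond to the methylene carbon C2. Besides its two hydrogens, C2 bears an amidine carbon with an imino nitrogen and an amino nitrogen. In the step, C2 moves from C6 to C9. In the same step, C6-C9 drops to a single bond and C6-O7 rises to a double bond. At the saddle point three of the four labelled atoms form a ring, and the other labelled atom lies outside it. The product is an open chain in which the new bond links C2 and C9, now two adjacent methylene carbons. C6 is now the end of the carbon chain, bonded to C9 and O7 alone, and it bears a formal negative charge; O7 bears its hydrogen and a formal positive charge. Gas phase, electronic energies, barriers from the minimum at the reactant end of the path; the geometries come from B3LYP-D3(BJ)/def2-SVP. The barrier of this step: 82.0 kcal/mol at B3LYP-D3(BJ)/def2-SVP; 80.0 kcal/mol at ωB97M-V/def2-TZVP; the move, -2.0 kcal/mol. Of its class 73 steps are computed alike: for them that move has a median of -2.7 kcal/mol, and eight of ten lie between -4.4 kcal/mol and -0.3 kcal/mol: this step lies inside that span. For a next step computed alike expect the barrier at ωB97M-V/def2-TZVP within 2.4 kcal/mol of its barrier at B3LYP-D3(BJ)/def2-SVP plus the class's median: eight of ten or more of the counted steps lay inside. Left as it stands, this step's 82.0 kcal/mol at B3LYP-D3(BJ)/def2-SVP lies 2.0 kcal/mol from its barrier at ωB97M-V/def2-TZVP; adding the median gives 79.3 kcal/mol and leaves 0.7 kcal/mol: within the allowance. This step is itself among the 73 steps counted.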